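`C=C[S:2]CC.C[C:8](=[O:9])[O:3][OH:1]`

Which of the bonds S2-O1, H1-O9, O1-H1 and O1-O3 have to be made, and which have to be broken, in this reaction: `C=C[S:2]CC.C[C:8](=[O:9])[O:3][OH:1]>>C=C[S@:2](CC)=[O:1].C[C:8]([OH:9])=[O:3]`?

As drawn, from left to right, this step is an oxidation of a sulfide or thiophene at sulfur by a peracid.

Let us take them in turn. Two bonds are made, S2-O1 and H1-O9, and two are broken, O1-H1 and O1-O3. Now look at the atoms that carry these bonds, beginning with the sulfide `C=C[S:2]CC`. Its sulfur, S2, has two neighbours, both carbon: one belongs to a vinyl group and the other to an ethyl group. S2 bears no oxygen and no formal charge, and neither of its carbon-sulfur bonds is among those that change.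

The peracid `C[C:8](=[O:9])[O:3][OH:1]` is a chain of atoms. A methyl group stands on C8, and C8 also holds O9 by a double bond and O3 by a single bond. O3 is joined to O1 by the peroxide link, and O1 bears H1 at the end of the chain. So O1 has exactly two neighbours, O3 and H1, and it parts from both of them. H1 moves between two oxygens of the same peracid, from O1 to O9.

In `C=C[S@@:2](=[O:1])CC`, S2 bears O1, drawn with a double bond, beside the vinyl and ethyl groups, and the configuration at sulfur is drawn as one definite sense. The other product, `C[C:8](=[O:3])[OH:9]`, is acetic acid: C8 keeps its methyl group and both its oxygens, O9 now bears the former H1, O3-C8 rises to a double bond, and C8-O9 drops to a single bond.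

Electronic energies in the gas phase, barriers from the separated molecules; both levels on geometries from B3LYP-D3(BJ)/def2-SVP.

-3.4 kcal/mol: by so much this step's barrier moves from B3LYP/def2-SVP, 10.2 kcal/mol, to B3LYP-D3(BJ)/def2-SVP, 6.8 kcal/mol.

Over 56 steps of the class, computed alike, that change has a median of -3.8 kcal/mol; its middle eight tenths run from -5.6 kcal/mol to -3.2 kcal/mol: this step lies inside that span.

A next step of this class computed alike: its barrier at B3LYP/def2-SVP plus the class's median, give or take 1.8 kcal/mol, is what to expect at B3LYP-D3(BJ)/def2-SVP: it held in eight of ten or more of these steps.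

Held against this step: the sum, 6.4 kcal/mol, lies 0.4 kcal/mol from the barrier at B3LYP-D3(BJ)/def2-SVP, 6.8 kcal/mol: inside the allowance.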